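`C[SiH:4](C)[CH2:2]/[CH:6]=[CH:5]/c1ccc(F)cc1>>C[SiH:4](C)[C@@H:5](c1ccc(F)cc1)[CH:6]=[CH2:2]`

`CC(C)(C)/[CH:5]=[CH:6]/[CH2:2][SiH:4](C)C>>CC(C)(C)[C@H:5]([SiH:4](C)C)[CH:6]=[CH2:2]`

Read from left to right, both reactions drawn here are of one class: each is a 1,3-silyl shift of an allylsilane.

Both reactions share the same core. A silicon atom, Si4, carrying two methyl groups and one hydrogen, sits on the methylene carbon C2, and C2 is joined to C6, which is drawn double-bonded to C5. The same changes take place in both reactions. The new bond Si4-C5 forms and Si4-C2 breaks, which carries the silicon from one end of the three-carbon chain to the other. C6-C5 drops to a single bond, and C2-C6 rises to a double bond. The two methyl groups and the hydrogen stay on Si4 throughout.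

One group differs, and it sits directly on C5, the atom where the new bond to silicon forms. In the 4-fluorophenyl member, C5 carries a benzene ring with a fluorine opposite the point of attachment. In the tert-butyl member, C5 carries a carbon bearing three methyl groups. In each reactant, this group and C2 are drawn trans across the double bond.

Each product has a vinyl group, made up of C6 and C2, on C5. That carbon now holds four different groups: a hydrogen, the silyl group, the vinyl group and the group that differs.

Either member's barrier starts from the reactant at its lowest located minimum; gaps of 1.0 kcal/mol or less are left uncalled; every barrier below is an electronic energy in the gas phase; one set of geometries, from B3LYP-D3(BJ)/def2-SVP, serves both levels.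

The 4-fluorophenyl member comes to a barrier of 48.6 kcal/mol at B3LYP-D3(BJ)/def2-SVP, the tert-butyl member to one of 52.1 kcal/mol: the 4-fluorophenyl member has the lower one, by 3.5 kcal/mol.

At B3LYP-D3(BJ)/def2-TZVP the barrier is 47.5 kcal/mol for the 4-fluorophenyl member and 50.9 kcal/mol for the tert-butyl member: the two lie 3.4 kcal/mol apart, and the 4-fluorophenyl member has the lower barrier.

The 4-fluorophenyl member's barrier moves by -1.1 kcal/mol from B3LYP-D3(BJ)/def2-SVP to B3LYP-D3(BJ)/def2-TZVP, the tert-butyl member's by -1.2 kcal/mol; with its sign, as the tert-butyl member's barrier less the 4-fluorophenyl member's, the gap reads +3.5 kcal/mol and then +3.4 kcal/mol: a move of 0.1 kcal/mol.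

Among 245 counted pairs that 186 reactions of the class form, barriers move by 1.3 kcal/mol in the median, gaps by 0.1 kcal/mol, each taken without its sign; in eight of ten pairs the gap moves by 0.4 kcal/mol at most; among the 158 pairs with a called gap at B3LYP-D3(BJ)/def2-SVP the order is the same at B3LYP-D3(BJ)/def2-TZVP for 149, the other way round for none and too close to call for 9; this pair is one of those counted.

For a further pair of this class, what the gap is at B3LYP-D3(BJ)/def2-SVP serves as the estimate at B3LYP-D3(BJ)/def2-TZVP, and 0.4 kcal/mol is what eight of ten keep within; a barrier by itself moves by 1.3 kcal/mol in the median, at least twice as far as a gap (0.1 kcal/mol); these numbers leave aside how near either level comes to the truth.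

The gap of this pair moves by 0.1 kcal/mol, which lies within the 0.4 kcal/mol of eight in ten; the pair's order holds: the 4-fluorophenyl member has the lower barrier at B3LYP-D3(BJ)/def2-SVP and at B3LYP-D3(BJ)/def2-TZVP.

How often such an estimate holds was counted on some computed cases of the class; for further cases it may hold less often.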